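The forecaster thought of the two-carbon bridge on seeing the structures. The drawing is this: `N#C[C:8]1=[CH:6][C@@H:5]2[CH:11]=[C:10](c3ccccc3)[C@H:9]1[CH2:2][CH2:7]2>>N#C[c:8]1[cH:9][c:10](-c2ccccc2)[cH:11][cH:5][cH:6]1.[CH2:2]=[CH2:7]`. The step drawn here, read from left to right, is a retro-Diels-Alder loss of an alkene from a bicyclooctadiene to an arene. Read off the drawing, C2 and C7 link C5 to C9 in the reactant, the cyano group stands on C8, and the phenyl group stands on C10. The bonds that break are C5-C7 and C9-C2.

What has to be settled from the drawing alone? The forecaster reasoned that the bridge would leave as ethylene while the other six carbons became the ring of a biaryl. It reasoned that this change should release a great deal of energy, so the transition state should be early. It judged that the barrier should lie well below that of cycloreversions ending in an ordinary diene. It argued that the cyano and phenyl groups should lower the barrier somewhat. The forecaster expected both breaking bonds to reach similar lengths at the saddle point. It reasoned that C9-C2 should be slightly the longer one because C9 stood directly on C8 and next to C10.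

Before any height can be named, its terms have to be fixed. The level is ωB97M-V/def2-TZVP//B3LYP-D3(BJ)/def2-SVP in the gas phase, the energies are given in electronic energy and a barrier is counted from the reactant at its lowest located minimum, unless something else is named. How high, then, is the climb? The calculation gives a 36.0 kcal/mol barrier above the reactant at its lowest located minimum, in electronic energy at ωB97M-V/def2-TZVP//B3LYP-D3(BJ)/def2-SVP in the gas phase. The blind forecast of 30.0 kcal/mol for the barrier in electronic energy above the reactant at its lowest located minimum at ωB97M-V/def2-TZVP//B3LYP-D3(BJ)/def2-SVP in the gas phase came out 6.0 kcal/mol too low. And what separates the two ends of the step? The computed balance is a reaction energy of 4.2 kcal/mol between the separate, relaxed molecules of the two sides, in electronic energy at ωB97M-V/def2-TZVP//B3LYP-D3(BJ)/def2-SVP in the gas phase. At this level, that balance is less favourable than the large release of energy that the forecaster expected.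

Does anything stop on the way, or is there a single passage to account for? The path runs in one stage. The saddle point has a single imaginary frequency of 550i cm-1. What moves in that mode? C5-C7 makes up 43% of the stretching of the two breaking bonds in the imaginary mode, and C9-C2 makes up 57% of the stretching of the two breaking bonds in the imaginary mode.

Each breaking bond now needs its own measurement. The optimised structures have C5-C7 measuring 1.57 Å at the reactant end of the path and C5-C7 measuring 2.16 Å at the transition state. The forecast of 2.14 Å for C5-C7 came out 0.02 Å too short, which counts as a hit. The other end of the bridge shows C9-C2 measuring 1.57 Å at the reactant end of the path and C9-C2 measuring 2.06 Å at the transition state. Turning to its verdict, the forecast of 2.20 Å for C9-C2 came out 0.14 Å too long, which counts as a hit. C9-C2 at the transition state, 2.06 Å, is shorter than C5-C7, 2.16 Å. The forecast that C9-C2 would be slightly the longer one does not hold.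

A distance alone leaves open how much of a bond remains, so the electrons have to be asked as well. The charges are IAO charges and the bond orders are of Wiberg's kind, in the IAO basis, at B3LYP-D3(BJ)/def2-SVP. The two breaking bonds stand at a C5-C7 bond order of 0.43 at the transition state and a C9-C2 bond order of 0.49. The departing bridge carries a C2-C7 bond order of 1.43. What is happening in the ring meanwhile? Around C5 the calculation has a C5-C11 bond order of 1.22 and a C5-C6 bond order of 1.23. Around C9 it has a C10-C9 bond order of 1.17 and a C9-C8 bond order of 1.16. The two bonds drawn double in the reactant carry a C11-C10 bond order of 1.59 and a C8-C6 bond order of 1.55.

Does charge collect anywhere along the way? Each atom has to be compared with itself. C2 shows a charge of -0.23 e on C2 at the reactant end of the path and a charge of -0.27 e on C2 at the transition state. C7 has a charge of -0.23 e on C7 at the reactant end of the path and a charge of -0.27 e on C7 at the transition state. At the ring end of one breaking bond stand a charge of -0.11 e on C5 at the reactant end of the path and a charge of -0.11 e on C5 at the transition state. At the ring end of the other stand a charge of -0.11 e on C9 at the reactant end of the path and a charge of -0.10 e on C9 at the transition state.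

One question remains: where on the path does the saddle point lie? C5-C7 stands at 55% of its change in bond order, and C9-C2 stands at 49% of its change in bond order. On average the two breaking bonds stand at 52% of their change in bond order. The blind forecast that the transition state would be early does not hold: the transition state is central.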